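In `COc1cccc([C:3]2=[CH:6][C:5](=O)[C@H:4]2OC)c1`, C3 carries a meta-methoxyphenyl group, and its ring neighbour C4 carries a methoxy group and one hydrogen. C6, the other ring neighbour of C3, carries one hydrogen. C5 is a carbonyl carbon and joins C6 to C4. The carbocycle is four-membered and holds a ketone and one carbon-carbon double bond. That double bond lies between C3 and C6, so the aryl group stands on an alkene carbon. C4 is the one saturated ring carbon and the one stereogenic centre of the molecule. The whole step is `COc1cccc([C:3]2=[CH:6][C:5](=O)[C@H:4]2OC)c1>>COc1cccc(/[C:3]([CH:6]=[C:5]=O)=[CH:4]\OC)c1`. C5-C4 breaks, and the ring opens. In the same step, C5-C6 rises to a double bond, C3-C4 rises to a double bond, and C6-C3 drops to a single bond. No new pair of atoms becomes bonded, so the product `COc1cccc(/[C:3]([CH:6]=[C:5]=O)=[CH:4]\OC)c1` is an open-chain isomer of the reactant. In this product, C3 keeps the aryl group and stands at the branch point of the chain, bonded to both C4 and C6. C4 keeps its hydrogen and its methoxy group, so this methoxy group now stands on an alkene carbon, and C4 is no longer a stereogenic centre. The stereogenic unit of the product is the double bond that has the aryl group at its C3 end and the methoxy group at its C4 end. C6 keeps its hydrogen. C5 keeps its oxygen and is doubly bonded to both this oxygen and C6. The aryl ring and its methoxy group pass into the product as they stood in the reactant.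

For this reaction's class there is a card, counted over 45 reactions that we computed ourselves; as drawn, each is an electrocyclic ring opening of a cyclobutenone to a vinylketene, and each has a path that joins its two ends; all of them are computed here along the path that forms the new stereogenic double bond in the (Z) form, start from a cyclobutenone with a group at position 4, and have an aryl or hetaryl group as their varied group; of this reaction the same holds, and the card was counted without it. Energies are electronic energies at ωB97M-V/def2-TZVP//B3LYP-D3(BJ)/def2-SVP in the gas phase; a barrier counts from the minimum at the reactant end of the path. The card's median barrier, 26.0 kcal/mol, serves as the estimate for this reaction; eight of ten of the card's barriers lie between 21.7 kcal/mol and 32.7 kcal/mol. Tried on its own members, each left out in turn, the median of the others misses the calculated barrier by 3.2 kcal/mol on the mean; 42% of these estimates lie within two kcal/mol. Computed for this reaction itself, the barrier is 25.9 kcal/mol. This barrier lies inside the span in which eight of ten of the card's barriers lie. The estimate is 0.1 kcal/mol too high; this miss is smaller than the card's mean error, 3.2 kcal/mol. At the saddle point, C5-C4 measures 2.09 Å to 2.17 Å in eight of ten of the card's reactions; the estimate, their median, is 2.13 Å, the calculated length 2.09 Å, 0.04 Å apart. The saddle point is central, judged by how far the bond changes have come.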